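In `C[C:1]1(O)O[C:9]1(O)[CH3:2]` a three-membered ring joins C1, C9 and an oxygen atom. Each of the two ring carbons bears a hydroxyl group and a methyl group; the methyl carbon on C9 is C2, and one of its hydrogens is H2. The second molecule, `C[CH:6]=[O:7]`, is an aldehyde whose carbonyl carbon C6 carries a methyl group and a hydrogen and is doubly bonded to O7. The product `C[CH:6]([OH:7])[C:1](C)(O)O[C:9](O)=[CH2:2]` shows what has to happen. C1-C6 forms and joins the carbonyl carbon to the former ring carbon. C1-C9 breaks, so the small ring opens while the ring oxygen stays as a bridge from C1 to C9. C2-H2 breaks. O7-H2 forms, which turns the carbonyl oxygen into a hydroxyl group. C9-C2 rises to a double bond. C6-O7 drops to a single bond. At the saddle point the reacting atoms C1, C6, O7, H2, C2 and C9 form a ring of six atoms. How high is the barrier of this step at the level that supplied the geometries, and what do the other two levels give on those geometries? For the numbers below, the level is B3LYP-D3(BJ)/def2-SVP in the gas phase and the energies are given in electronic energy, unless something else is named; a barrier is counted from the separated molecules. The optimised saddle point corresponds to a barrier in electronic energy above the separated molecules at B3LYP-D3(BJ)/def2-SVP in the gas phase that comes to 44.9 kcal/mol. A single point of another kind yields a barrier in electronic energy above the separated molecules at M06-2X/def2-TZVP//B3LYP-D3(BJ)/def2-SVP in the gas phase that comes to 54.4 kcal/mol. Against the geometry's own level, in electronic energy in the gas phase, the change from B3LYP-D3(BJ)/def2-SVP to M06-2X/def2-TZVP//B3LYP-D3(BJ)/def2-SVP raises the barrier, counted from the separated molecules, by 9.5 kcal/mol. The remaining single point comes with a barrier in electronic energy above the separated molecules at ωB97M-V/def2-TZVP//B3LYP-D3(BJ)/def2-SVP in the gas phase that comes to 53.9 kcal/mol. Here, in electronic energy in the gas phase, the change from B3LYP-D3(BJ)/def2-SVP to ωB97M-V/def2-TZVP//B3LYP-D3(BJ)/def2-SVP raises the barrier, counted from the separated molecules, by 8.9 kcal/mol.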